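The question is how the ring of `CS[C@H]1CC(CC#N)=NS1` is built from `N#CCC#[N+][S-]` and `C=CSC`, and how high the barrier on the way is.

The reaction as drawn is `N#CC[C:1]#[N+:8][S-:2].CS[CH:7]=[CH2:6]>>CS[C@@H:7]1[S:2][N:8]=[C:1](CC#N)[CH2:6]1`. At the reactant end of the path, the nitrile sulfide and the alkene are two separate molecules, and every bond is as drawn on the left. In the nitrile sulfide, C1 carries the cyanomethyl group and is triply bonded to N8; N8 bears the positive formal charge and S2, bonded to N8, the negative one. In the alkene, C7 carries the methylthio group and C6 is the methylene end of the double bond.

Two bonds form as drawn: C1-C6 and S2-C7. Which atom of the alkene ends up on which atom of the nitrile sulfide can be read off the labels: C6 on C1, C7 on S2. C6-C7 drops to a single bond, and C1-N8, triple on the left, is drawn double on the right. The product holds a five-membered ring. In that product, S2 is bonded to N8 and C7, C6 lies between C7 and C1, C1 keeps the cyanomethyl group and C7 keeps the methylthio group. The cyano group of the side chain is drawn alike on both sides, and the formal charges on N8 and S2 are gone on the right. As drawn, from left to right, this step is a 1,3-dipolar cycloaddition of a nitrile sulfide to an alkene.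

Energies enter next. Unless something else is named, an energy here is an electronic energy at B3LYP-D3(BJ)/def2-SVP in the gas phase, and a barrier is counted from the complex of the two partners. By bond order is meant the Wiberg bond order in the IAO basis. The atoms to watch are C1 and C6, and S2 and C7. At 1% of the stretch of the path in which the bonds change the electronic energy at B3LYP-D3(BJ)/def2-SVP in the gas phase is 7.0 kcal/mol above the complex of the two partners, with C1-C6 at 2.64 Å (bond order 0.06), S2-C7 at 3.31 Å (0.05).

How high is the barrier? The calculation gives a barrier in electronic energy above the complex of the two partners at B3LYP-D3(BJ)/def2-SVP in the gas phase that comes to 9.9 kcal/mol. Beside it stands a barrier in electronic energy above the complex of the two partners at ωB97M-V/def2-TZVP//B3LYP-D3(BJ)/def2-SVP in the gas phase that comes to 13.5 kcal/mol.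

Where does the transition state lie along that stretch? The transition state lies at 24% of the stretch of the path in which the bonds change. Judged by how far the bond changes have come, the transition state is early.

Do C1-C6 and S2-C7 change together or one after the other? Along the path C1-C6 changes before S2-C7. Along the path the bonds change in one stage.

Now C1-C6 and S2-C7 once more, at the product side of the stretch. At 99% of the stretch of the path in which the bonds change the electronic energy at B3LYP-D3(BJ)/def2-SVP in the gas phase is 32.2 kcal/mol below the complex of the two partners, with C1-C6 at 1.52 Å (bond order 0.98), S2-C7 at 2.07 Å (0.86). At 99% of that stretch the path is not yet at its end: the energy there lies 6.4 kcal/mol above the minimum at the product end of the path. Computed for the step is a -38.6 kcal/mol reaction energy in electronic energy between the minima at the two ends of the path at B3LYP-D3(BJ)/def2-SVP in the gas phase. With the geometries unchanged, a better level, ωB97M-V/def2-TZVP, gives this step a reaction energy of -48.7 kcal/mol.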